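As drawn, the case is a pair of terminal alkynes meeting one ring partner, `[CH2:6]=[N+:9]1CCC(=O)[N-:2]1`, which carries a formal positive charge on N9, a formal negative charge on N2 and a methylene end, C6, double-bonded to N9. N2 stands next to the ring carbonyl group. The alkynes are `[CH:1]#[C:7]CC(F)(F)F` and `[CH:1]#[C:7]Cc1cccc(F)c1`: in each, C1 is the terminal carbon and C7 bears a methylene linker. Beyond that linker one alkyne carries a trifluoromethyl group and the other a 3-fluorophenyl ring, and this is the one change in the pair. The varied group stands on neither reacting atom: a saturated carbon lies between it and C7. The trifluoromethyl case runs as `O=C1CC[N+:9](=[CH2:6])[N-:2]1.FC(F)(F)C[C:7]#[CH:1]>>O=C1CC[N:9]2[CH2:6][C:7](CC(F)(F)F)=[CH:1][N:2]12`. Two bonds form, C6-C7 and N2-C1, while C6-N9 drops to a single bond and C1-C7 drops from a triple to a double bond.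

From these structures the forecaster reasoned that neither group would be conjugated with the triple bond, and that each would act inductively through the linker. The forecaster argued that the trifluoromethyl group would pull the alkyne's empty orbital down further than the fluorinated ring would, and that the frontier-orbital gap would shrink. Such an alkyne should be the better match for the ring partner. The aryl ring might also lean against the flat ring partner in the complex, and that contact would lengthen the climb from the starting point. The forecaster concluded that the trifluoromethyl member would have the lower barrier, and it guessed the margin between the two barriers.

Unless something else is named, barriers are counted from the complex of the two partners and given in electronic energy, in the gas phase, at ωB97M-V/def2-TZVP//B3LYP-D3(BJ)/def2-SVP. The blind forecast that the trifluoromethyl member would have the lower barrier holds: the barrier in electronic energy above the complex of the two partners at ωB97M-V/def2-TZVP//B3LYP-D3(BJ)/def2-SVP in the gas phase for the trifluoromethyl member, 17.2 kcal/mol, is lower than that for the 3-fluorophenyl member, 18.6 kcal/mol. Turning to the size of the gap, the blind forecast of 1.5 kcal/mol for the gap by which the trifluoromethyl member would lie below the other, both barriers taken in electronic energy above the complex of the two partners at ωB97M-V/def2-TZVP//B3LYP-D3(BJ)/def2-SVP in the gas phase, came out 0.1 kcal/mol too large, which counts as a hit. Read from one member to the other in the calculation, the barrier in electronic energy above the complex of the two partners at ωB97M-V/def2-TZVP//B3LYP-D3(BJ)/def2-SVP in the gas phase of the 3-fluorophenyl member lies 1.4 kcal/mol above that of the trifluoromethyl member.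

The transition states come next. Bond orders are Wiberg bond orders in the IAO basis and charges are IAO charges, at B3LYP-D3(BJ)/def2-SVP. Along the path, the transition state is early in both members. For C6-C7 and N2-C1, the two forming bonds, the two members are about the same in the mean share of their change in bond order that the two forming bonds have made, the charge on C6, the charge on N2 and the synchronicity, all at the transition state. The linker that carries the varied group is bonded to C7, and the comparison of charges opens at that atom. There, the charge on C7 at the transition state of the trifluoromethyl member, -0.11 e, is more negative than that at the transition state of the 3-fluorophenyl member, -0.08 e. The other alkyne carbon is C1. The two transition states carry a charge of -0.16 e on C1 at the transition state of the trifluoromethyl member and a charge of -0.18 e on C1 at the transition state of the 3-fluorophenyl member.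

At the end of the step, the reaction energy in electronic energy between the minima at the two ends of the path at ωB97M-V/def2-TZVP//B3LYP-D3(BJ)/def2-SVP in the gas phase for the trifluoromethyl member, -52.3 kcal/mol, is lower than that for the 3-fluorophenyl member, -50.3 kcal/mol. The geometry's own level supplies a second view of the climb, with a barrier of 14.6 kcal/mol in electronic energy above the complex of the two partners at B3LYP-D3(BJ)/def2-SVP in the gas phase for the trifluoromethyl member. Beside it stands a barrier of 16.3 kcal/mol in electronic energy above the complex of the two partners at B3LYP-D3(BJ)/def2-SVP in the gas phase for the 3-fluorophenyl member.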